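`C[C:7](=O)[N:5](O)/[C:9](C)=[C:6](/O)[CH3:2]`

What barrier and reaction energy does this fragmentation have at each of three levels of theory, all on the geometries of one optimisation?

The bonds change in a ring of six reacting atoms at the saddle point: C2, H2, C7, N5, C9 and C6, with the heavy atoms as labelled in `C[C:7](=O)[N:5](O)/[C:9](C)=[C:6](/O)[CH3:2]>>C[CH:7]=O.C/[C:9]([C:6](O)=[CH2:2])=[N:5]/O`. In the reactant, C7 carries a methyl group and a doubly bonded oxygen and is joined to N5. N5 also bears a hydroxyl group and is joined to C9. C9 bears a methyl group and is doubly bonded to C6, and C6 bears a hydroxyl group and the methyl carbon C2, which holds H2.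

Reading across the arrow, H2 moves from C2 to C7. C7-H2 forms, C2-H2 breaks and N5-C7 breaks. C2-C6 rises to a double bond, C9-C6 drops to a single bond and N5-C9 rises to a double bond. Two molecules leave the step: `CC=O` and `C=C(O)/C(C)=N\O`.

The saddle point and the minima on both sides were optimised at B3LYP-D3(BJ)/def2-SVP. The levels M06-2X/def2-TZVP and ωB97M-V/def2-TZVP are single points on those geometries. How high is the barrier at the level of the optimisation? What does each single point give, and what is its shift against that first value?

The level is B3LYP-D3(BJ)/def2-SVP in the gas phase and the energies are given in electronic energy, unless something else is named; a barrier is counted from the minimum at the reactant end of the path. The optimisation level gives the step a barrier of 70.7 kcal/mol in electronic energy above the minimum at the reactant end of the path at B3LYP-D3(BJ)/def2-SVP in the gas phase. Between the two ends of the step, the calculation has a reaction energy in electronic energy between the minima at the two ends of the path at B3LYP-D3(BJ)/def2-SVP in the gas phase that comes to 24.7 kcal/mol.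

The first single point gives the step a barrier of 77.8 kcal/mol in electronic energy above the minimum at the reactant end of the path at M06-2X/def2-TZVP//B3LYP-D3(BJ)/def2-SVP in the gas phase. For the two ends, it has a reaction energy in electronic energy between the minima at the two ends of the path at M06-2X/def2-TZVP//B3LYP-D3(BJ)/def2-SVP in the gas phase that comes to 27.3 kcal/mol. Set against B3LYP-D3(BJ)/def2-SVP, M06-2X/def2-TZVP//B3LYP-D3(BJ)/def2-SVP raises the barrier, counted from the minimum at the reactant end of the path, by 7.2 kcal/mol, both in electronic energy in the gas phase.

The second single point gives the step a barrier of 77.8 kcal/mol in electronic energy above the minimum at the reactant end of the path at ωB97M-V/def2-TZVP//B3LYP-D3(BJ)/def2-SVP in the gas phase. For the two ends, it has a reaction energy in electronic energy between the minima at the two ends of the path at ωB97M-V/def2-TZVP//B3LYP-D3(BJ)/def2-SVP in the gas phase that comes to 26.2 kcal/mol. Set against B3LYP-D3(BJ)/def2-SVP, ωB97M-V/def2-TZVP//B3LYP-D3(BJ)/def2-SVP raises the barrier, counted from the minimum at the reactant end of the path, by 7.2 kcal/mol, both in electronic energy in the gas phase.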